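Reading the drawing: a methoxy group on one carbon, and a cyano group and a hydroxyl group on its neighbour: `C[O:1][C:5](C)(C)[C@H:4](O)[C:8]#N>>C[O:1][C@H:4](O)[C:5](C)(C)[C:8]#N`. A class here gathers steps in which the same bonds change; in this step a carbon-carbon bond forms, a carbon-oxygen bond forms, a carbon-carbon bond breaks and a carbon-oxygen bond breaks; its fellow members are steps that start from one molecule, from two public data sets, recomputed here. For the class it counts which bonds change and which of them share an atom, nothing else in the molecule; no member has more than 10 non-hydrogen atoms. The reactant first. It is a neutral open-chain nitrile with no ring. C5 bears two methyl groups, the methoxy oxygen O1 and C4, and carries no hydrogen. C4 bears one hydrogen, the hydroxyl group, the cyano carbon C8 and C5; it is the one stereocentre as drawn. Four atoms do all the bonding work: C4, C5, O1 and C8. C4-C8 breaks, which takes the cyano group off C4. C5-O1 breaks, which takes the methoxy group off C5. C5-C8 forms and C4-O1 forms in the same step, and the two groups have swapped carbons. At the saddle point the reacting atoms form a ring of four atoms. The product is an open-chain isomer of the reactant: C4 now bears two oxygens, the hydroxyl oxygen and O1, beside its hydrogen and C5, and C5 bears the two methyl groups, the cyano carbon C8 and C4. Both barriers are electronic energies in the gas phase, counted from the minimum at the reactant end of the path, on geometries from B3LYP-D3(BJ)/def2-SVP. -3.8 kcal/mol: by so much this step's barrier moves from M06-2X/def2-TZVP, 85.5 kcal/mol, to ωB97M-V/def2-TZVP, 81.7 kcal/mol. Among the 95 steps of its class computed alike the median move is -1.0 kcal/mol; between -2.8 kcal/mol and -0.1 kcal/mol lie eight of ten: this step lies under the lower end of that span. A median move of -1.0 kcal/mol is less than the scatter around it: the allowance counts for more than the median; the barrier at ωB97M-V/def2-TZVP of a next step computed alike is estimated by its barrier at M06-2X/def2-TZVP with the class's median added, give or take 1.8 kcal/mol: of the steps counted, eight of ten or more bear that out. Left as it stands, this step's 85.5 kcal/mol at M06-2X/def2-TZVP lies 3.8 kcal/mol from its barrier at ωB97M-V/def2-TZVP; the sum with the median, 84.5 kcal/mol, is 2.8 kcal/mol off, outside the allowance. This step is one of the 95 steps counted.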